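`CC(C)O[C:8]1=[CH:6][C@@H:7]([B:3]2OCCO2)[CH:2]=[CH:1]1`

Start with the drawing, before any energy. You have a ring of five carbons. C7 carries the boryl group, whose boron B3 sits in a second ring with two oxygens, and C7 also bears one hydrogen. Its ring neighbours are C6 and C2, and each of these two carbons carries a double bond. The isopropoxy group stands on C8, and C8 is bonded to neither C7 nor C2.

Here is the step: `CC(C)O[C:8]1=[CH:6][C@@H:7]([B:3]2OCCO2)[CH:2]=[CH:1]1>>CC(C)O[C:8]1=[CH:1][C@H:2]([B:3]2OCCO2)[CH:7]=[CH:6]1`

What changes? B3-C7 breaks and B3-C2 forms, so the boron has moved to the neighbouring ring carbon. Around the ring, C2-C1 drops to a single bond, C1-C8 rises to a double bond, C8-C6 drops to a single bond and C7-C6 rises to a double bond. As drawn, from left to right, this step is a [1,5]-sigmatropic shift of a boryl group around a cyclopentadiene ring. The two sides of this step are mirror images of one molecule, which a drawing without stereo marks does not show: the step is degenerate.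

The saddle point and the minima on both sides were optimised at B3LYP-D3(BJ)/def2-SVP, and every other level here is a single point on those geometries. That leaves you two questions. How high is the barrier at each level, and how far do the numbers differ from one level to the next? One convention comes ahead of any energy: here the level is B3LYP-D3(BJ)/def2-SVP in the gas phase, energies are told in electronic energy and a barrier is measured from the reactant at its lowest located minimum, save where something else is named.

Begin at the level of the geometries, where the calculation gives a barrier that comes to 15.3 kcal/mol in electronic energy above the reactant at its lowest located minimum at B3LYP-D3(BJ)/def2-SVP in the gas phase. Now keep the structures and change the level. The opening single point gives you a barrier that comes to 16.7 kcal/mol in electronic energy above the reactant at its lowest located minimum at B3LYP/6-31G(d)//B3LYP-D3(BJ)/def2-SVP in the gas phase. The second yields a barrier that comes to 15.1 kcal/mol in electronic energy above the reactant at its lowest located minimum at M06-2X/6-311+G(d,p)//B3LYP-D3(BJ)/def2-SVP in the gas phase. The third brings a barrier that comes to 13.7 kcal/mol in electronic energy above the reactant at its lowest located minimum at M06-2X/6-31G(d)//B3LYP-D3(BJ)/def2-SVP in the gas phase.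

What separates the two ends of the step? The calculation puts it at a reaction energy that comes to 0.0 kcal/mol in electronic energy between the reactant and the product, each at its lowest located minimum at B3LYP-D3(BJ)/def2-SVP in the gas phase. The opening single point returns a reaction energy that comes to 0.0 kcal/mol in electronic energy between the reactant and the product, each at its lowest located minimum at B3LYP/6-31G(d)//B3LYP-D3(BJ)/def2-SVP in the gas phase. The second has a reaction energy that comes to 0.0 kcal/mol in electronic energy between the reactant and the product, each at its lowest located minimum at M06-2X/6-311+G(d,p)//B3LYP-D3(BJ)/def2-SVP in the gas phase. The third has a reaction energy that comes to 0.0 kcal/mol in electronic energy between the reactant and the product, each at its lowest located minimum at M06-2X/6-31G(d)//B3LYP-D3(BJ)/def2-SVP in the gas phase.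

How large are the shifts against the level of the geometries? Take the single points in the same order. For the opening one, in electronic energy in the gas phase, the change from B3LYP-D3(BJ)/def2-SVP to B3LYP/6-31G(d)//B3LYP-D3(BJ)/def2-SVP raises the barrier, counted from the reactant at its lowest located minimum, by 1.4 kcal/mol. For the second, in electronic energy in the gas phase, the change from B3LYP-D3(BJ)/def2-SVP to M06-2X/6-311+G(d,p)//B3LYP-D3(BJ)/def2-SVP moves the barrier, counted from the reactant at its lowest located minimum, by 0.2 kcal/mol: the two values count as about the same. For the third, in electronic energy in the gas phase, the change from B3LYP-D3(BJ)/def2-SVP to M06-2X/6-31G(d)//B3LYP-D3(BJ)/def2-SVP lowers the barrier, counted from the reactant at its lowest located minimum, by 1.6 kcal/mol.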